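`CC[C:4]1=[CH:5][CH:3]=[CH:8]C1.C1COC([CH:9]=[O:6])O1`

An ethyl group sits on C4 and a five-membered ring with two oxygens sits on C9 in the reaction as drawn, `CC[C:4]1=[CH:5][CH:3]=[CH:8]C1.C1COC([CH:9]=[O:6])O1>>CC[C@@:4]12C[C@@H:8]([CH:3]=[CH:5]1)[O:6][C@@H:9]2C1OCCO1`. C4 and C8 are the ends of the diene in the five-membered carbon ring, and a methylene joins them. C9 and O6 are the carbon and the oxygen of the aldehyde group.

As drawn, from left to right, this step is a hetero-Diels-Alder reaction of a diene with a heterodienophile.

Two bonds form, C4-C9 and C8-O6. C5-C3 rises to a double bond, while C4-C5, C3-C8 and C9-O6 each drop to a single bond. The path studied is the exo one, on which the reacting atoms form a ring of six atoms.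

The forecaster reasoned that an uncatalysed addition of an aldehyde to a diene would be slow. The forecaster expected a barrier above that of an all-carbon cycloaddition because the carbonyl pi bond should be strong and the lone pairs on the oxygen should repel the diene. The forecaster reasoned that trading two pi bonds for two sigma bonds would be favourable. The forecaster expected that loss of the diene conjugation and of a strong carbonyl pi bond would hold the gain down.

What follows is electronic energy at ωB97M-V/def2-TZVP on geometries from B3LYP-D3(BJ)/def2-SVP in the gas phase, with each barrier counted from the separated molecules, wherever nothing else is named. The calculation gives a 15.7 kcal/mol barrier in electronic energy above the separated molecules at ωB97M-V/def2-TZVP//B3LYP-D3(BJ)/def2-SVP in the gas phase. The blind forecast of 27.0 kcal/mol for the barrier in electronic energy above the separated molecules at ωB97M-V/def2-TZVP//B3LYP-D3(BJ)/def2-SVP in the gas phase was 11.3 kcal/mol too high.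

The kind of energy comes next. Zero-point energy brings an 18.1 kcal/mol barrier in electronic energy with zero-point energy above the separated molecules at ωB97M-V/def2-TZVP//B3LYP-D3(BJ)/def2-SVP in the gas phase. Enthalpy brings a 17.2 kcal/mol barrier in enthalpy above the separated molecules at ωB97M-V/def2-TZVP//B3LYP-D3(BJ)/def2-SVP in the gas phase. Free energy appears as a 32.3 kcal/mol barrier in free energy (harmonic, 1 atm) above the separated molecules at ωB97M-V/def2-TZVP//B3LYP-D3(BJ)/def2-SVP in the gas phase. The treatment of the low modes yields a 32.5 kcal/mol barrier in free energy (low modes after Grimme, 1 atm) above the separated molecules at ωB97M-V/def2-TZVP//B3LYP-D3(BJ)/def2-SVP in the gas phase. For a dissolved species, the standard state is the reference concentration at which its free energy is quoted. The molar standard state gives a 30.4 kcal/mol barrier in free energy (harmonic, 1 M) above the separated molecules at ωB97M-V/def2-TZVP//B3LYP-D3(BJ)/def2-SVP in the gas phase. With the low modes treated as well, the figure is a 30.6 kcal/mol barrier in free energy (low modes after Grimme, 1 M) above the separated molecules at ωB97M-V/def2-TZVP//B3LYP-D3(BJ)/def2-SVP in the gas phase.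

Next comes the question of where the count begins. The same saddle point then stands at a 21.9 kcal/mol barrier in electronic energy above the complex of the two partners at ωB97M-V/def2-TZVP//B3LYP-D3(BJ)/def2-SVP in the gas phase. In free energy the complex gives a 25.1 kcal/mol barrier in free energy (low modes after Grimme, 1 M) above the complex of the two partners at ωB97M-V/def2-TZVP//B3LYP-D3(BJ)/def2-SVP in the gas phase. Counted from the complex of the two partners the barrier in electronic energy at B3LYP-D3(BJ)/def2-SVP in the gas phase is 8.9 kcal/mol higher than counted from the separated molecules. The depth of the complex is no sharp number here: in a double-zeta basis close partners borrow each other's basis functions, and that lowers both the complex and the transition state by a few kcal/mol against the separated molecules.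

Now the far end of the step. The blind forecast of -12.0 kcal/mol for the reaction energy in electronic energy between the separate, relaxed molecules of the two sides at ωB97M-V/def2-TZVP//B3LYP-D3(BJ)/def2-SVP in the gas phase was 4.7 kcal/mol too high. The step has a reaction energy of -16.7 kcal/mol in electronic energy between the separate, relaxed molecules of the two sides at ωB97M-V/def2-TZVP//B3LYP-D3(BJ)/def2-SVP in the gas phase. Its path has a reaction energy of -6.1 kcal/mol in electronic energy between the minima at the two ends of the path at B3LYP-D3(BJ)/def2-SVP in the gas phase. That path also has a reaction energy of -10.4 kcal/mol in electronic energy between the minima at the two ends of the path at ωB97M-V/def2-TZVP//B3LYP-D3(BJ)/def2-SVP in the gas phase.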